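On the left of `C/[N:7]=[CH:9]/[C:8](C1CCC1)=[CH:6]\[O:5][C:2](C)=O>>C[N:7](/[CH:9]=[C:8](/C1CCC1)[CH:6]=[O:5])[C:2](C)=O`, the acetyl carbon C2 sits on oxygen O5, O5 sits on C6, C6 is double-bonded to C8, which carries a cyclobutyl ring, and C9 joins C8 to N7, an imine nitrogen that bears a methyl group. On the right, C2 sits on N7, so N7-C2 forms and O5-C2 breaks. C9-C8 rises to a double bond and C6-O5 rises to a double bond, while N7-C9 drops to a single bond and C8-C6 drops to a single bond.

As drawn, from left to right, this step is a 1,5-shift of an acyl group from oxygen to nitrogen.

What should this cost from the structures alone? The forecaster expected the ester carbon to pyramidalize on the way up. The forecaster reasoned that the backbone would have to adopt an all-cis arrangement absent from the extended reactant minimum. It reasoned that this conformational cost would come on top of the intrinsic cost of attacking an ester carbonyl.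

And where should the step lead? The forecaster reasoned that the product would trade an ester for an amide and an imine for an aldehyde. In the forecaster's view an amide would be stabilised more than an ester and an aldehyde carbonyl would be more stable than an imine. A push-pull arrangement from N7 through C9 and C8 to the aldehyde should bring a further gain. The forecaster concluded that the step should run downhill.

How high is the barrier? The level is ωB97M-V/def2-TZVP//B3LYP-D3(BJ)/def2-SVP in the gas phase and the energies are given in electronic energy, unless something else is named; a barrier is counted from the reactant at its lowest located minimum. The calculation finds a 16.6 kcal/mol barrier in electronic energy above the reactant at its lowest located minimum at ωB97M-V/def2-TZVP//B3LYP-D3(BJ)/def2-SVP in the gas phase. The blind forecast of 26.0 kcal/mol for the barrier in electronic energy above the reactant at its lowest located minimum at ωB97M-V/def2-TZVP//B3LYP-D3(BJ)/def2-SVP in the gas phase came out 9.4 kcal/mol too high.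

What does the kind of energy do to that figure? With zero-point energy the climb stands as a 16.4 kcal/mol barrier in electronic energy with zero-point energy above the reactant at its lowest located minimum at ωB97M-V/def2-TZVP//B3LYP-D3(BJ)/def2-SVP in the gas phase. Going from electronic energy to electronic energy with zero-point energy at B3LYP-D3(BJ)/def2-SVP in the gas phase moves the barrier, counted from the reactant at its lowest located minimum, by 0.2 kcal/mol, which counts as about the same. Enthalpy brings a 15.5 kcal/mol barrier in enthalpy above the reactant at its lowest located minimum at ωB97M-V/def2-TZVP//B3LYP-D3(BJ)/def2-SVP in the gas phase. The harmonic treatment of free energy comes to an 18.5 kcal/mol barrier in free energy (harmonic, 1 atm) above the reactant at its lowest located minimum at ωB97M-V/def2-TZVP//B3LYP-D3(BJ)/def2-SVP in the gas phase. Going from electronic energy to free energy (harmonic, 1 atm) at B3LYP-D3(BJ)/def2-SVP in the gas phase raises the barrier, counted from the reactant at its lowest located minimum, by 1.9 kcal/mol.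

The treatment of low modes after Grimme gives each vibration an entropy between that of a harmonic oscillator and that of a free rotor, closer to the rotor the softer the vibration, while zero-point energy and enthalpy stay harmonic. This treatment yields a 17.9 kcal/mol barrier in free energy (low modes after Grimme, 1 atm) above the reactant at its lowest located minimum at ωB97M-V/def2-TZVP//B3LYP-D3(BJ)/def2-SVP in the gas phase. Going from electronic energy to free energy (low modes after Grimme, 1 atm) at B3LYP-D3(BJ)/def2-SVP in the gas phase raises the barrier, counted from the reactant at its lowest located minimum, by 1.3 kcal/mol.

The standard state is the next question. Its change brings an 18.5 kcal/mol barrier in free energy (harmonic, 1 M) above the reactant at its lowest located minimum at ωB97M-V/def2-TZVP//B3LYP-D3(BJ)/def2-SVP in the gas phase, and with the low modes after Grimme it brings a 17.9 kcal/mol barrier in free energy (low modes after Grimme, 1 M) above the reactant at its lowest located minimum at ωB97M-V/def2-TZVP//B3LYP-D3(BJ)/def2-SVP in the gas phase.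

From where is the climb counted? Each barrier above starts from the reactant at its lowest located minimum. The minimum at the reactant end of the path is a starting point of its own, and from there the calculation arrives at a 10.8 kcal/mol barrier in electronic energy above the minimum at the reactant end of the path at ωB97M-V/def2-TZVP//B3LYP-D3(BJ)/def2-SVP in the gas phase.

Where does the step lead? The path closes with a reaction energy of -4.3 kcal/mol in electronic energy between the minima at the two ends of the path at ωB97M-V/def2-TZVP//B3LYP-D3(BJ)/def2-SVP in the gas phase. Its two ends also show a reaction energy of -6.1 kcal/mol in electronic energy between the minima at the two ends of the path at B3LYP-D3(BJ)/def2-SVP in the gas phase. The calculation adds a reaction energy of -2.6 kcal/mol in electronic energy between the separate, relaxed molecules of the two sides at ωB97M-V/def2-TZVP//B3LYP-D3(BJ)/def2-SVP in the gas phase. The blind forecast of -13.0 kcal/mol for the reaction energy in electronic energy between the separate, relaxed molecules of the two sides at ωB97M-V/def2-TZVP//B3LYP-D3(BJ)/def2-SVP in the gas phase came out 10.4 kcal/mol too low.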